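`C1CC([CH:8]=[O+:1][BH3-:5])C1`

H5-C8 has to form and B5-H5 has to break. I commit to tracking those two bonds. I write the step out: `C1CC([CH:8]=[O+:1][BH3-:5])C1>>C1CC([CH2:8][O:1][BH2:5])C1`. As drawn, from left to right, this step is a hydride shift from boron to carbon in the Lewis adduct of a borane and a carbonyl compound.

Now I read the drawing. On the left, H5 is bonded to B5, B5 is bonded to O1, and O1 is joined to C8 by a double bond. O1 carries a formal positive charge. B5 carries a formal negative charge. B5 also holds two further hydrogens. C8 holds one hydrogen and the ring. On the right, the former H5 is bonded to C8, and C8 holds two hydrogens. C8-O1 drops to a single bond. O1 and B5 are drawn neutral there. B5 is still bonded to O1 and still holds its two further hydrogens.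

The drawing gives me a chain: B5, then O1, then C8. H5 starts on one end of that chain and finishes on the other. The ring of four carbons is drawn alike on both sides. I set it aside.

I take my questions as the path reaches them. I need my terms fixed before I touch any number. Energies are given in electronic energy at B3LYP-D3(BJ)/def2-SVP in the gas phase, unless something else is named, and a barrier is counted from the minimum at the reactant end of the path. The bond orders are of Wiberg's kind, in the IAO basis.

I go to H5 now and watch its bonds to C8 and B5. 1% into the stretch of the path in which the bonds change, the electronic energy at B3LYP-D3(BJ)/def2-SVP in the gas phase stands at 15.6 kcal/mol above the minimum at the reactant end of the path; H5-C8 is 2.11 Å long (bond order 0.05), B5-H5 is 1.24 Å long (0.89).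

Where does the transition state lie? The transition state comes at 4% of the stretch of the path in which the bonds change.

How high is that barrier? I take a 15.7 kcal/mol barrier in electronic energy above the minimum at the reactant end of the path at B3LYP-D3(BJ)/def2-SVP in the gas phase from the calculation. Next to it I set a 13.9 kcal/mol barrier in electronic energy above the minimum at the reactant end of the path at ωB97M-V/def2-TZVP//B3LYP-D3(BJ)/def2-SVP in the gas phase.

How far have the bonds moved, by bond order, at the transition state? The two forming and breaking bonds have made 7% of their change in bond order at the transition state, on average: by that measure (under 40% early, over 60% late) it is early; where it lies on the way, in per cent of the stretch, is another measure.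

The path runs in one stage.

I return to H5, and to C8 and B5, at a further point. 76% into the stretch of the path in which the bonds change, the electronic energy at B3LYP-D3(BJ)/def2-SVP in the gas phase stands at 8.9 kcal/mol below the minimum at the reactant end of the path; H5-C8 is 1.13 Å long (bond order 0.81), B5-H5 is 1.78 Å long (0.10).

At 76% of that stretch the path is not yet at its end: the energy there lies 28.1 kcal/mol above the minimum at the product end of the path. The step as drawn has a reaction energy of -37.0 kcal/mol in electronic energy between the minima at the two ends of the path at B3LYP-D3(BJ)/def2-SVP in the gas phase.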